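`[N-:3]=[N+:6]=[O:2].CCC(=O)/[CH:4]=[CH:9]/C>>CCC(=O)[C@@H:4]1[O:2][N:6]=[N:3][C@H:9]1C`

`[N-:3]=[N+:6]=[O:2].C/[CH:9]=[CH:4]/CC#N>>C[C@H:9]1[N:3]=[N:6][O:2][C@@H:4]1CC#N`

The pair shown is made of two reactions of a single class: each time, from left to right as drawn, a 1,3-dipolar cycloaddition of nitrous oxide to an alkene.

Both the propanoyl member and the cyanomethyl member have nitrous oxide on the left-hand side, its atoms running N3, N6, O2, beside an open-chain alkene with its double bond between C4 and C9 and a methyl group on C9. The right-hand side of each is one molecule with a ring of five atoms: O2, N6, N3, C9 and C4. This ring has two bonds that the left-hand side does not have: O2-C4 is a new bond, and N3-C9 is a new bond. No atoms part company, but C4-C9 drops to a single bond, and O2-N6 drops to a single bond. The plus and minus charges drawn on nitrous oxide are gone from the ring.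

The one changed group sits on C4, an atom whose bonds change, on both sides of each reaction. In the propanoyl member, C4 holds the carbonyl carbon of the propanoyl group directly, with the ethyl end one atom away. In the cyanomethyl member, C4 holds a methylene carbon, and the cyano group is attached to that carbon, one atom away from C4.

The reaction energies compared are electronic ones, from the single level B3LYP-D3(BJ)/def2-SVP; right-hand side less left-hand side, taken between the separate, relaxed molecules of the two sides: that is either member's reaction energy; reaction energies are ranked with their signs, the more negative being the lower, and not ranked at 1.0 kcal/mol or less apart; the same structures, those optimised in the gas phase, are used in both media.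

For the reaction energy in the gas phase the calculation returns -4.9 kcal/mol for the propanoyl member and -8.5 kcal/mol for the cyanomethyl member: the cyanomethyl member is lower in reaction energy by 3.6 kcal/mol.

In a conductor-like polarizable continuum model of toluene the reaction energy of the propanoyl member is -5.4 kcal/mol and that of the cyanomethyl member -9.7 kcal/mol: the cyanomethyl member is lower in reaction energy by 4.3 kcal/mol.

The difference, the cyanomethyl member's reaction energy less the propanoyl member's, is what a formal exchange would cost or give: the cyanomethyl member's reaction forwards together with the propanoyl member's backwards.

The shifts from the gas phase to the conductor-like model of toluene are -0.5 kcal/mol (the propanoyl member) and -1.2 kcal/mol (the cyanomethyl member); the difference reads -3.6 kcal/mol in the gas phase and -4.3 kcal/mol in the conductor-like model of toluene and so changes by 0.7 kcal/mol.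

For this class the count runs over 242 pairs, which draw on 211 reactions: by size, reaction energies shift by 1.0 kcal/mol in the median and differences change by 0.3 kcal/mol; eight in ten differences change by no more than 0.6 kcal/mol; for the 177 pairs that can be ranked in the gas phase, the ranking in the conductor-like model of toluene is the same in 166, reversed in none and too close to call in 11; the pairs counted for the class include this pair.

If a further pair from the class is to be judged, the difference in the gas phase is kept as the estimate in the conductor-like model of toluene, with 0.6 kcal/mol either way covering eight cases out of ten; the ranking is kept in 166 of 177 ranked pairs; one reaction energy alone shifts by 1.0 kcal/mol in the median, at least double the 0.3 kcal/mol of a difference; whether the continuum model is right in itself, these counts do not say.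

In this pair the difference changes by 0.7 kcal/mol, outside the rule's 0.6 kcal/mol; in the gas phase as in the conductor-like model of toluene, the lower reaction energy belongs to the cyanomethyl member.

How often such an estimate holds was counted on some computed cases of the class; for further cases it may hold less often.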